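`C=[C:4](C)[CH2:1][CH:2](O)[C:6](C)=O`

The ring of reacting atoms at the saddle point of this step has four members, C1, C2, C6 and C4, in that order round the ring: `C=[C:4](C)[CH2:1][CH:2](O)[C:6](C)=O>>O[CH:2]=[CH2:1].C=[C:4](C)[C:6](C)=O`. A class here gathers steps in which the same bonds change; in this step a carbon-carbon bond forms, two carbon-carbon bonds break and a carbon-carbon single bond becomes a double bond; its fellow members are steps that start from one molecule, from two public data sets, recomputed here. For the class it counts which bonds change and which of them share an atom, nothing else in the molecule; no member has more than 10 non-hydrogen atoms.

The starting material, `C=[C:4](C)[CH2:1][CH:2](O)[C:6](C)=O`, is an open-chain ketone with a hydroxyl group on the carbon beside the carbonyl and an alkene two carbons along from there. C6 is the carbonyl carbon and bears a methyl group and the oxygen. C2 bears the hydroxyl group and one hydrogen. C1 is a methylene that links C2 to C4. C4 bears a methyl group and a terminal methylene through a double bond. C4 and C6 share no bond in the starting material. In this one step C6-C4 forms, C2-C6 breaks, C1-C4 breaks and C2-C1 rises to a double bond. Two molecules come out. One is vinyl alcohol, `[CH2:1]=[CH:2]O`, whose new double bond joins the methylene C1 to C2, the carbon with the hydroxyl group. The other is `C=[C:4](C)[C:6](C)=O`, whose new bond puts the carbonyl carbon C6 on C4, a ketone joined directly to the alkene carbon.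

One level throughout, B3LYP-D3(BJ)/def2-SVP, gas phase, geometries and harmonic frequencies included; in this class one molecule passes through the saddle point; each barrier is taken from the minimum at the reactant end of the path. The energy that vibrations keep at absolute zero, the zero-point energy, differs between starting point and saddle point: that difference is added to the electronic barrier. This step's barrier is 86.1 kcal/mol in electronic energy and 83.7 kcal/mol with zero-point energy: a correction of -2.4 kcal/mol. 406 steps of the class are counted: their median correction is -2.8 kcal/mol, and four of five run from -3.8 kcal/mol to -2.0 kcal/mol; this step's correction lies inside that range. To estimate a further step of this class, take 2.8 kcal/mol off its electronic barrier and expect to be within 1.0 kcal/mol, as for at least four in five counted steps. For this step the median correction gives 83.3 kcal/mol, the computed barrier 83.7 kcal/mol: a gap of 0.4 kcal/mol, inside the margin.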